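`C[C:5]1=[C:1](N)[CH:7]([O:3]O)C1`

Ring to keep in mind: at the saddle point of this step the reacting atoms C1, C5, C7 and O3 form a ring of four atoms. The reaction as drawn: `C[C:5]1=[C:1](N)[CH:7]([O:3]O)C1>>C[C:5]12C[CH:7]1[C:1]2(N)[O:3]O`. The steps classed with this one are steps that start from one molecule, taken from a public data set and computed anew; they share one pattern of bonds with it: a carbon-carbon bond forms, a carbon-oxygen bond forms, a carbon-oxygen bond breaks and a carbon-carbon double bond becomes a single bond. The sorting looks at the changing bonds and at which of them share an atom, at nothing beyond in the molecule; the members hold up to 10 non-hydrogen atoms.

The reactant is a cyclobutene, with its double bond between C1 and C5. C5 carries a methyl group and C1 an amino group. Next to C1 comes C7, which has one hydrogen and a hydroperoxy group; a methylene carbon links C7 back to C5. Worth noting for later: O3 is the inner oxygen of the hydroperoxy group, the one bonded to carbon, and the outer oxygen carries the hydrogen. C5 and C7 are opposite each other in the carbon ring, and C7-C5 forms directly between them. C7-O3 breaks and C1-O3 forms, which moves the hydroperoxy group from C7 onto C1. C1-C5 drops to a single bond. The product is a bicyclobutane: the new C7-C5 bond is shared by two three-membered rings, one closed through C1 and the other through the methylene carbon. C1 now bears both the amino group and the hydroperoxy group, and the hydrogen is the one substituent left on C7.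

The two barriers are taken from the minimum at the reactant end of the path; one level serves throughout, B3LYP-D3(BJ)/def2-SVP in the gas phase, for geometries and harmonic frequencies too; in this class one molecule passes through the saddle point. To the electronic barrier is added the change in zero-point energy, the energy that a molecule's vibrations keep even at absolute zero. This step's barrier is 70.4 kcal/mol in electronic energy and 67.9 kcal/mol with zero-point energy: a correction of -2.5 kcal/mol. Counted over 120 of the class's steps, the correction has a median of -2.5 kcal/mol; the middle four fifths reach from -3.4 kcal/mol to -1.7 kcal/mol; the step told here lies inside that range. To estimate a further step of this class, take 2.5 kcal/mol off its electronic barrier and expect to be within 0.9 kcal/mol, as for at least four in five counted steps. 70.4 kcal/mol less 2.5 kcal/mol leaves 67.9 kcal/mol; computed: 67.9 kcal/mol; the gap, 0.0 kcal/mol, lies inside the margin.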